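What barrier does this step have, where does it stand among the steps of its class, and what does that say for a next step of the class? The drawing `COCC[C:8]#[CH:1].C[S:3][OH:9]>>COCC[C:8](=[CH2:1])[S@:3](C)=[O:9]` has one hydrogen on C1 of the alkyne and a methoxyethyl chain on C8; in the sulfenic acid, S3 carries a methyl group and O9, and O9 carries H9. The step drawn here, read from left to right, is a syn addition of a sulfenic acid to an alkyne over five centres, giving the vinyl sulfoxide. The O9-H9 bond breaks, and H9 passes to the terminal carbon, where the C1-H9 bond forms. The C8-S3 bond forms at the carbon that carries the chain. The C1-C8 triple bond becomes a double bond, and the S3-O9 single bond becomes a double bond. In the product, C1 is a methylene end, C8 bears the chain and S3, and S3 bears its methyl group and O9 as the sulfoxide oxygen. Counted from the separated molecules: electronic energies, gas phase, geometries from B3LYP-D3(BJ)/def2-SVP throughout. This step's barrier is 14.6 kcal/mol at B3LYP/def2-SVP and 8.2 kcal/mol at B3LYP-D3(BJ)/def2-SVP: it moves by -6.4 kcal/mol. In its class 338 steps are computed alike, median move -6.4 kcal/mol; between -9.1 kcal/mol and -5.1 kcal/mol fall eight of ten moves: this step lies inside that span. Take the barrier at B3LYP/def2-SVP of a next step computed alike and add the median of its class; the barrier at B3LYP-D3(BJ)/def2-SVP should lie within 2.7 kcal/mol of that: eight of ten or more of the counted steps lay inside. With nothing added this step's barriers at B3LYP/def2-SVP and at B3LYP-D3(BJ)/def2-SVP lie 6.4 kcal/mol apart; after the median is added the sum, 8.2 kcal/mol, stands 0.0 kcal/mol away, within the allowance. This step is itself among the 338 steps counted.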